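A: Start with what is drawn. The reactant `C[c:3]1[cH:8][cH:4][c:2](O)[nH]1` is a five-membered ring with one nitrogen. The nitrogen carries a hydrogen and sits between C2 and C3. C2 bears the hydroxyl group, C3 the methyl group. The other two ring carbons, C4 and C8, each carry one hydrogen.

B: And the product?

A: `C[C:3]12[CH:8]=[CH:4][C:2]1(O)N2`. C2-C3 forms across the ring, and nothing breaks. The nitrogen, C2 and C3 then make a three-membered ring. C2, C3, C8 and C4 make a four-membered ring that shares the new bond with it.

B: What would one say from the structures alone?

A: A forecaster reasoned that the closure gives up the stabilisation of the cyclic pi system while building two small fused rings. It reasoned that the closure runs in the thermally disfavoured sense for its electron count. The barrier should therefore be very high, with the hydroxyl and methyl groups expected to trim it only slightly.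

B: And the position of the transition state?

A: The forecaster thought that the product would lie high above the reactant. It reasoned that the two carbons would need to be close to their final places at the top, so the transition state should look like the product. With one bond-forming event, the forecaster expected a single continuous stage.

B: Then conventions, and then the path.

A: For everything below, energies are given in electronic energy at B3LYP-D3(BJ)/def2-SVP in the gas phase, unless something else is named, and a barrier is counted from the minimum at the reactant end of the path. Also, charges are IAO charges and bond orders are Wiberg bond orders in the IAO basis.

B: Where do C2 and C3 stand at the start of the bond-changing stretch?

A: The calculation gives this answer for the two carbons: 6% into the stretch of the path in which the bonds change, the electronic energy at B3LYP-D3(BJ)/def2-SVP in the gas phase stands at 96.0 kcal/mol above the minimum at the reactant end of the path; C2-C3 is 2.02 Å long (bond order 0.17).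

B: How high is the top?

A: The calculation gives a 98.8 kcal/mol barrier in electronic energy above the minimum at the reactant end of the path at B3LYP-D3(BJ)/def2-SVP in the gas phase. Beside it stands a 95.8 kcal/mol barrier in electronic energy above the minimum at the reactant end of the path at ωB97M-V/def2-TZVP//B3LYP-D3(BJ)/def2-SVP in the gas phase.

B: And the estimate of the height?

A: On the height, the blind forecast of 75.0 kcal/mol for the barrier in electronic energy above the minimum at the reactant end of the path at B3LYP-D3(BJ)/def2-SVP in the gas phase came out 23.8 kcal/mol too low.

B: Where along the stretch does the top lie?

A: By the calculation, the transition state lies at 41% of the stretch of the path in which the bonds change. For the new bond itself, C2-C3 is half changed at 49% of that stretch.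

B: That speaks to the position.

A: On the position, the blind forecast that the transition state would be late does not hold: judged by how far the bond changes have come, the transition state is central.

B: Is there any second event on the way across?

A: On the shape of the path, the forecast that the path would run in one stage holds: the path has a single stage.

B: Then look at the new bond at the product end of the stretch.

A: There the calculation places the molecule as follows: 99% into the stretch of the path in which the bonds change, the electronic energy at B3LYP-D3(BJ)/def2-SVP in the gas phase stands at 85.9 kcal/mol above the minimum at the reactant end of the path; C2-C3 is 1.50 Å long (bond order 0.87).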